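The question is how high the barrier of the step `CC[C:3](=O)[N:4](C)/[CH:2]=[N:6]/c1ccccc1>>CC[C:3](=O)[N:6](c1ccccc1)/[CH:2]=[N:4]/C` lies and what its transition state looks like.

On seeing the structures, the forecaster pictured a single cyclic arrangement of C3, N4, C2 and N6, with the acyl carbon passing from one nitrogen to the other. The step drawn here, read from left to right, is a 1,3-shift of an acyl group between the two nitrogens of an amidine.

The drawing fixes what has to change. In the reactant the propanoyl carbonyl carbon C3 is bonded to N4, which also carries the methyl group, and N4 is joined to C2 by a single bond. C2 bears one hydrogen and is double-bonded to N6, which carries the phenyl group. In the product C3 is bonded to N6, the phenyl group stays on N6, and the methyl group stays on N4. So C3-N6 forms and C3-N4 breaks, while C2-N6 drops to a single bond and N4-C2 rises to a double bond. The carbonyl oxygen and the ethyl group stay on C3 on both sides.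

The forecaster reasoned that this arrangement would be costly because both nitrogens would have to be partly bonded to C3 during disruption of the amidine pi system. It thought that C3 would also lose its amide character at the transition state. It expected the intramolecular attack of a nitrogen lone pair on the carbonyl carbon to keep the barrier from being extreme. The forecaster judged the step to be close to even in energy because the phenyl group would conjugate with the carbon-nitrogen double bond in the reactant and compete with the amide group in the product. It thought N6 would be the less nucleophilic of the two nitrogens. It reasoned that this would push the transition state a little toward the product side. It concluded that the near balance of the two ends should keep the transition state central. It expected both partial bonds to C3 to be long and alike, with the breaking bond to N4 marginally longer than the forming bond to N6.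

The calculation locates a saddle point with a single imaginary frequency of 300i cm-1. Unless something else is named, barriers are counted from the minimum at the reactant end of the path and given in electronic energy, in the gas phase, at ωB97M-V/def2-TZVP//B3LYP-D3(BJ)/def2-SVP. The climb comes out as a 36.9 kcal/mol barrier at ωB97M-V/def2-TZVP//B3LYP-D3(BJ)/def2-SVP in the gas phase, in electronic energy, above the minimum at the reactant end of the path. The blind forecast of 30.0 kcal/mol for the barrier in electronic energy above the minimum at the reactant end of the path at ωB97M-V/def2-TZVP//B3LYP-D3(BJ)/def2-SVP in the gas phase lies 6.9 kcal/mol under the calculated value. Next comes a 5.8 kcal/mol reaction energy at ωB97M-V/def2-TZVP//B3LYP-D3(BJ)/def2-SVP in the gas phase, in electronic energy, between the minima at the two ends of the path. At this level the step is more uphill than the near balance that the forecaster expected.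

On the side of the departing nitrogen, the path opens with C3-N4 at 1.41 Å at the reactant end of the path. The optimised saddle point has C3-N4 at 1.78 Å at the transition state. The forecast of 1.98 Å for C3-N4 is 0.20 Å longer than the calculated value. On the side of the arriving nitrogen, the same structure has C3-N6 at 1.75 Å. The forecast of 1.92 Å for C3-N6 is 0.17 Å longer than the calculated value. The path ends with C3-N6 at 1.42 Å at the product end of the path.

For the bonding itself, by bond order is meant the Wiberg bond order in the IAO basis, by charge the IAO charge, at B3LYP-D3(BJ)/def2-SVP. The two bonds to C3 show a C3-N6 bond order of 0.56 at the transition state and a C3-N4 bond order of 0.52. The two bonds of the amidine core show an N4-C2 bond order of 1.51 and a C2-N6 bond order of 1.38. Atom by atom, the departing nitrogen shows N4 with a charge of -0.15 e at the reactant end of the path and N4 with a charge of -0.23 e at the transition state. The arriving nitrogen shows N6 with a charge of -0.32 e at the reactant end of the path and N6 with a charge of -0.22 e at the transition state. The acyl carbon shows C3 with a charge of 0.43 e at the reactant end of the path and C3 with a charge of 0.45 e at the transition state. C3-N6 makes up 38% of the stretching of the two forming and breaking bonds in the imaginary mode, and C3-N4 makes up 62% of the stretching of the two forming and breaking bonds in the imaginary mode.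

How far has each bond come? C3-N6 has covered 52% of the way to its product bond order at the transition state, and C3-N4 has covered 52% of the way to its product bond order. On average the two forming and breaking bonds stand at 52% of their change in bond order. C3-N6 and C3-N4 are about equally far along at the transition state. The blind forecast that the transition state would be central holds: the saddle point is central.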